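Notes to self on the amine and oxygen swap pair. Start from the drawings. The methyl member is `C[O:5][CH2:4][CH:3](C)[N:9](C)C>>C[O:5][CH:3](C)[CH2:4][N:9](C)C` and the amino member is `C[N:9](C)[CH:3](C)[CH2:4][O:5]N>>C[N:9](C)[CH2:4][CH:3](C)[O:5]N`. C3 is a carbon with one hydrogen and a methyl group, and it bears the dimethylamino nitrogen N9. C4 is the methylene next door, and it bears O5. The two heteroatoms trade places: C4-N9 forms, C3-O5 forms, C4-O5 breaks, C3-N9 breaks. The four reacting atoms make a ring of four atoms at the transition state. The one thing changed is the group on O5, a methyl group or an amino group. It sits directly on an atom that gives up one bond and takes on another.

The forecaster pictured N9 pushing across while O5 acts as a leaving group and takes on partial negative charge. It reasoned that a methyl group on oxygen would donate mildly, so that the oxygen would be a poor leaving group. An amino group was thought to pull electrons inductively, so that the oxygen would accept the charge more willingly. The forecaster judged that this leaving-group role would outweigh the weaker nucleophilic reach toward C3. The amino hydrogens might also turn toward the developing charge and give further relief. The amino member was therefore expected to have the lower barrier.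

For all energies, the level is ωB97M-V/def2-TZVP//B3LYP-D3(BJ)/def2-SVP in the gas phase and the energies are given in electronic energy, unless something else is named; a barrier is counted from the minimum at the reactant end of the path. On the direction, the blind forecast that the amino member would have the lower barrier holds: the barrier in electronic energy above the minimum at the reactant end of the path at ωB97M-V/def2-TZVP//B3LYP-D3(BJ)/def2-SVP in the gas phase for the methyl member, 76.5 kcal/mol, is higher than that for the amino member, 75.0 kcal/mol. In the calculation, the barrier in electronic energy above the minimum at the reactant end of the path at ωB97M-V/def2-TZVP//B3LYP-D3(BJ)/def2-SVP in the gas phase of the amino member lies 1.5 kcal/mol below that of the methyl member. The blind forecast of 3.0 kcal/mol for the gap by which the amino member would lie below the other, both barriers taken in electronic energy above the minimum at the reactant end of the path at ωB97M-V/def2-TZVP//B3LYP-D3(BJ)/def2-SVP in the gas phase, came out 1.5 kcal/mol too large, which counts as a hit.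

Now the transition states, beginning with the bonds to O5, the atom that carries the changed group. A definition beforehand: by bond order is meant the Wiberg bond order in the IAO basis, at B3LYP-D3(BJ)/def2-SVP. In the optimised structure, C3-O5 at the transition state of the methyl member, 2.37 Å, and C4-O5, 2.35 Å, are about the same. C3-O5 at the transition state of the amino member, 2.36 Å, and C4-O5, 2.34 Å, are about the same. As to progress of the two oxygen bonds, at the transition state of the methyl member, C4-O5 is further along than C3-O5, and at the transition state of the amino member, C4-O5 is further along than C3-O5. Then the nitrogen bonds: at the transition state of the methyl member, C3-N9 is less advanced than C4-N9, and at the transition state of the amino member, C4-N9 is further along than C3-N9. At C3 itself, at the transition state of the methyl member, C3-O5 is less advanced than C3-N9, and C3-N9 is further along than C3-O5 at the transition state of the amino member. Along the path, the transition state is central in both members. Side by side, the two members are about the same in the C4-N9 distance, the C3-O5 distance, the C4-O5 distance, the C3-N9 distance, the mean share of their change in bond order that the four forming and breaking bonds have made and the synchronicity, all at the transition state. Where the step ends: the reaction energy in electronic energy between the minima at the two ends of the path at ωB97M-V/def2-TZVP//B3LYP-D3(BJ)/def2-SVP in the gas phase for the methyl member, -2.9 kcal/mol, and that for the amino member, -3.2 kcal/mol, are about the same. A check at the geometry's own level: the computed values are a barrier for the methyl member of 78.2 kcal/mol in electronic energy above the minimum at the reactant end of the path at B3LYP-D3(BJ)/def2-SVP in the gas phase and a barrier for the amino member of 78.5 kcal/mol in electronic energy above the minimum at the reactant end of the path at B3LYP-D3(BJ)/def2-SVP in the gas phase.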